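`C[C@H:8](c1ccc(C(F)(F)F)cc1)/[CH:9]=[CH:4]\[CH:1]=[CH2:6]`

Notes to self. C8 carries a methyl group, the hydrogen H8 and a benzene ring with a trifluoromethyl group para to the point of attachment. Its fourth neighbour is C9, where the diene begins: C9 is double-bonded to C4, C4 is joined to C1, and C1 is double-bonded to the methylene end C6.

The step as drawn: `C[C@H:8](c1ccc(C(F)(F)F)cc1)/[CH:9]=[CH:4]\[CH:1]=[CH2:6]>>C/[C:8](c1ccc(C(F)(F)F)cc1)=[CH:9]/[CH:4]=[CH:1]\[CH3:6]`

The step drawn here, read from left to right, is a [1,5]-sigmatropic hydrogen shift.

H8-C8 breaks and H8-C6 forms. C8-C9 rises to a double bond, and so does C4-C1. C9-C4 drops to a single bond, and so does C1-C6.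

The forecaster reasoned that C8 would start to conjugate with the ring already at the transition state. It also reasoned that the ring could take up some of the charge on the carbon framework. Both effects should ease the climb. For the overall energy, the forecaster reasoned that the ring would conjugate with the new diene once C8 turned planar. The step should therefore run downhill. Twisting of the ring out of plane should eat into that gain.

How high is the climb? Energies are given in electronic energy at ωB97M-V/def2-TZVP//B3LYP-D3(BJ)/def2-SVP in the gas phase and a barrier is counted from the reactant at its lowest located minimum, unless something else is named. The calculation gives a 37.8 kcal/mol barrier at ωB97M-V/def2-TZVP//B3LYP-D3(BJ)/def2-SVP in the gas phase, in electronic energy, above the reactant at its lowest located minimum. The blind forecast of 31.0 kcal/mol for the barrier in electronic energy above the reactant at its lowest located minimum at ωB97M-V/def2-TZVP//B3LYP-D3(BJ)/def2-SVP in the gas phase was 6.8 kcal/mol too low.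

Now the kinds of energy. Zero-point energy is the vibrational energy that a molecule keeps even in its lowest state. Including that term, the step has a 34.5 kcal/mol barrier at ωB97M-V/def2-TZVP//B3LYP-D3(BJ)/def2-SVP in the gas phase, in electronic energy with zero-point energy, above the reactant at its lowest located minimum. Enthalpy gives a 33.9 kcal/mol barrier at ωB97M-V/def2-TZVP//B3LYP-D3(BJ)/def2-SVP in the gas phase, in enthalpy, above the reactant at its lowest located minimum. Free energy with harmonic modes gives a 36.4 kcal/mol barrier at ωB97M-V/def2-TZVP//B3LYP-D3(BJ)/def2-SVP in the gas phase, in free energy (harmonic, 1 atm), above the reactant at its lowest located minimum. Treating the low modes after Grimme, the step shows a 35.6 kcal/mol barrier at ωB97M-V/def2-TZVP//B3LYP-D3(BJ)/def2-SVP in the gas phase, in free energy (low modes after Grimme, 1 atm), above the reactant at its lowest located minimum. On the other standard state, the harmonic treatment stands at a 36.4 kcal/mol barrier at ωB97M-V/def2-TZVP//B3LYP-D3(BJ)/def2-SVP in the gas phase, in free energy (harmonic, 1 M), above the reactant at its lowest located minimum, and the low-mode treatment at a 35.6 kcal/mol barrier at ωB97M-V/def2-TZVP//B3LYP-D3(BJ)/def2-SVP in the gas phase, in free energy (low modes after Grimme, 1 M), above the reactant at its lowest located minimum.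

Next, the levels of theory on fixed structures. Keeping the structures of the saddle point and of the minima on both sides as B3LYP-D3(BJ)/def2-SVP gave them, the barrier in electronic energy above the reactant at its lowest located minimum in the gas phase is 33.3 kcal/mol at B3LYP-D3(BJ)/def2-SVP, 37.0 kcal/mol at M06-2X/6-311+G(d,p), 37.6 kcal/mol at M06-2X/def2-TZVP, 35.7 kcal/mol at ωB97X-D/def2-SVP and 37.8 kcal/mol at ωB97M-V/def2-TZVP. Set against the level that made the geometries, going from B3LYP-D3(BJ)/def2-SVP to ωB97X-D/def2-SVP//B3LYP-D3(BJ)/def2-SVP, in electronic energy in the gas phase, raises the barrier, counted from the reactant at its lowest located minimum, by 2.4 kcal/mol. Likewise, going from B3LYP-D3(BJ)/def2-SVP to M06-2X/6-311+G(d,p)//B3LYP-D3(BJ)/def2-SVP, in electronic energy in the gas phase, raises the barrier, counted from the reactant at its lowest located minimum, by 3.7 kcal/mol. In the same way, going from B3LYP-D3(BJ)/def2-SVP to M06-2X/def2-TZVP//B3LYP-D3(BJ)/def2-SVP, in electronic energy in the gas phase, raises the barrier, counted from the reactant at its lowest located minimum, by 4.3 kcal/mol.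

Where does the step lead? The path ends with a reaction energy of -5.5 kcal/mol at ωB97M-V/def2-TZVP//B3LYP-D3(BJ)/def2-SVP in the gas phase, in electronic energy, between the minima at the two ends of the path. The geometry's own level yields a reaction energy of -6.9 kcal/mol at B3LYP-D3(BJ)/def2-SVP in the gas phase, in electronic energy, between the minima at the two ends of the path. The step also has a reaction energy of -4.9 kcal/mol at ωB97M-V/def2-TZVP//B3LYP-D3(BJ)/def2-SVP in the gas phase, in electronic energy, between the reactant and the product, each at its lowest located minimum. The blind forecast of -8.0 kcal/mol for the reaction energy in electronic energy between the reactant and the product, each at its lowest located minimum at ωB97M-V/def2-TZVP//B3LYP-D3(BJ)/def2-SVP in the gas phase was 3.1 kcal/mol too low.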